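Question: for the step `N[C:4](C[O:2][CH:1]=O)=[O:9]>>N[C@@:4]1([O:9][CH:1]=O)C[O:2]1`, what barrier do two kinds of calculation give, does this step go with its class, and what allowance does that leave for a next step of the class?

As drawn, C4 is an amide carbon: it bears an amino group and the double-bonded O9, and its third neighbour is a methylene carbon. That methylene carbon carries O2, the ester oxygen of a formate whose carbon is C1, with one hydrogen and a double-bonded oxygen of its own.

A class here gathers steps in which the same bonds change; in this step two carbon-oxygen bonds form, a carbon-oxygen bond breaks and a carbon-oxygen double bond becomes a single bond; its fellow members are steps that start from one molecule, from two public data sets, recomputed here. Membership goes by the changing bonds and by which of them share an atom, not by what else the molecule bears; the largest member has 10 non-hydrogen atoms.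

The step starts from `N[C:4](=[O:9])C[O:2][CH:1]=O`, a primary amide with a formyloxy group on its methylene carbon. The C4-O2 bond forms, joining the amide carbon to the oxygen on the neighbouring methylene carbon. The O9-C1 bond forms and the O2-C1 bond breaks, which hands the formyl group from O2 to O9. C4-O9 drops to a single bond. At the transition state the reacting atoms C4, O2, C1 and O9 form a ring of four atoms.

New in the product `N[C@@:4]1([O:9][CH:1]=O)C[O:2]1` is a three-membered ring of C4, the methylene carbon and O2. C4 now bears four single bonds, to the amino group, the ring's methylene carbon, O2 and O9. O9 links C4 to the formyl group, whose C1 bears O9 in place of O2.

The geometries come from B3LYP-D3(BJ)/def2-SVP; the barriers, electronic energies in the gas phase, count from the minimum at the reactant end of the path. The barrier of this step: 59.2 kcal/mol at B3LYP/def2-SVP; 58.9 kcal/mol at B3LYP-D3(BJ)/def2-SVP; the move, -0.3 kcal/mol. The 72 steps of its class computed alike show -0.2 kcal/mol in the median for that change, eight of ten between -0.8 kcal/mol and +0.4 kcal/mol: this step lies inside that span. A small median move, -0.2 kcal/mol: the allowance is what to mind; for a next step computed alike expect the barrier at B3LYP-D3(BJ)/def2-SVP within 0.6 kcal/mol of its barrier at B3LYP/def2-SVP plus the class's median: it held in eight of ten or more of these steps. If nothing is added, this step's barrier at B3LYP/def2-SVP is 0.3 kcal/mol off the one at B3LYP-D3(BJ)/def2-SVP; adding the median gives 59.0 kcal/mol and leaves 0.1 kcal/mol: within the allowance. This step is itself among the 72 steps counted.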